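Which bonds have to be made and broken in `COC(=O)O[C:4](=[CH2:7])[CH-:6][N+:3]#[C:8]C>>COC(=O)O[C:4]1=[CH:6][N:3]=[C:8](C)[CH2:7]1`, and what sits at the atoms that react?

The bond to make is C8-C7, between the nitrile carbon and the methylene end of the vinyl group. The step drawn here, read from left to right, is a 1,5-electrocyclisation of a C-vinyl nitrile ylide.

On the left stands an open chain of five heavy atoms, C7, C4, C6, N3 and C8, in that order. C7 is the methylene end, double-bonded to C4. C4 carries the oxygen of a methyl carbonate group and is joined by a single bond to C6. C6 holds one hydrogen and a formal negative charge. Its neighbour N3 holds a formal positive charge and a triple bond to C8, and C8 bears a methyl group.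

On the right stands a ring of five atoms with N3 as its one heteroatom and with no formal charges. The new bond C8-C7 closes this ring, and C7 is now a ring methylene between C4 and C8. No bond breaks outright on the drawing. C4-C7 drops to a single bond, C6-C4 rises to a double bond, and C8-N3, triple in the ylide, is a double bond in the ring.

The two levels differ in how the energy is computed, not in the structures: the geometries are those of B3LYP-D3(BJ)/def2-SVP; a reaction energy is the difference between the reactant and the product, each at its lowest located minimum; the comparison is of electronic energies in the gas phase. At M06-2X/def2-TZVP this step's reaction energy is -44.7 kcal/mol; at ωB97M-V/def2-TZVP it is -47.9 kcal/mol: a shift of -3.2 kcal/mol. For this class (99 counted steps), the median shift is -3.9 kcal/mol and eight of ten fall between -4.2 kcal/mol and -3.2 kcal/mol; this step is among those counted and lies at the upper end of that span. For a further step of this class, take 3.9 kcal/mol off its reaction energy at M06-2X/def2-TZVP to estimate the one at ωB97M-V/def2-TZVP; 0.7 kcal/mol is the margin, as far as that span reaches from the median; that margin is on the change of level alone. Applied to this step, the rule turns -44.7 kcal/mol into -48.6 kcal/mol (less 3.9 kcal/mol), against -47.9 kcal/mol at ωB97M-V/def2-TZVP, a gap of 0.7 kcal/mol, inside the margin.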